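Here is what I am looking at: `C/[CH:4]=[CH:9]\[CH2:2][O:1]/[CH:5]=[CH:8]/Cc1ccccc1>>C[C@@H:4]([CH:9]=[CH2:2])[C@H:8](Cc1ccccc1)[CH:5]=[O:1]`.

On first sight of the structures, the forecaster thought that the alkyl groups on both joining carbons would shape the whole step.

The step drawn here, read from left to right, is a Claisen-type [3,3]-sigmatropic rearrangement of an allyl vinyl or allyl aryl ether, sulfide or amine.

I read the chain atom by atom. C4 carries the methyl group and is double-bonded to C9. C9 joins C2. C2 joins O1. O1 joins C5. C5 is double-bonded to C8, and C8 carries the benzyl group. Now I commit to the bond changes. C8-C4 forms. O1-C2 breaks. C5-O1 rises to a double bond. C2-C9 rises to a double bond. C8-C5 drops to a single bond. C9-C4 drops to a single bond. The product has an aldehyde end and a vinyl end, and I can see both in the drawing.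

Next I follow the forecaster's line, one step at a time. The forecaster reasoned that the methyl group and the benzyl group would stabilize allyl-cation-like character on one fragment and enolate-like character on the other. It reasoned that this would push the transition state toward a more dissociative geometry than that of the unsubstituted parent. The forecaster expected the breaking carbon-oxygen bond to be stretched and the forming carbon-carbon bond to remain long. It argued that bond breaking to oxygen would lead bond formation between the carbons. The forecaster then guessed a definite length for each of these two bonds.

What about the height of the barrier? The forecaster reasoned that alkyl substitution would lower the barrier of the parent by stabilizing the partial charge separation. It thought that crowded termini would partly offset this. The forecaster judged the two effects and guessed a single figure.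

Where on the path should the saddle point sit? The forecaster concluded that the transition state should be central, because bond breaking would be advanced and bond formation would lag, and because a carbonyl would form in an exothermic step.

I turn to the calculation now. The reacting atoms form a ring of six atoms, and the shape at the saddle point is a chair. The saddle point carries a single imaginary frequency of 400i cm-1.

I take the breaking bond. The path begins with an O1-C2 distance of 1.42 Å at the reactant end of the path, and the saddle point has an O1-C2 distance of 1.96 Å at the transition state. The forecast of 1.98 Å for O1-C2 came out 0.02 Å too long, which counts as a hit.

I take the forming bond. The path ends with a C8-C4 distance of 1.56 Å at the product end of the path, and the saddle point has a C8-C4 distance of 2.39 Å at the transition state. The forecast of 2.25 Å for C8-C4 came out 0.14 Å too short, which counts as a hit.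

Lengths alone leave me short of an answer, so I go to the electrons. By bond order is meant the Wiberg bond order in the IAO basis, by charge the IAO charge, at B3LYP-D3(BJ)/def2-SVP. The optimised saddle point has a bond order of 0.28 for C8-C4 at the transition state and a bond order of 0.41 for O1-C2. On the two bonds that end up double I read a bond order of 1.41 for C5-O1 and a bond order of 1.41 for C2-C9. On the two that end up single I read a bond order of 1.48 for C8-C5 and a bond order of 1.50 for C9-C4.

How far has each bond come? C8-C4 stands at 30% of its change in bond order. O1-C2 stands at 57% of its change in bond order. On average the two forming and breaking bonds stand at 43% of their change in bond order. The blind forecast that the transition state would be central holds: this is a central transition state.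

Now the sequence of the two bonds. O1-C2 is further along than C8-C4 at the transition state. Along the path the bonds change in one stage. The structure has a synchronicity of 0.68 at the transition state. I look at the motion in the saddle mode as well. Of the stretching of the two forming and breaking bonds in the imaginary mode, C8-C4 makes up 41%. Of the stretching of the two forming and breaking bonds in the imaginary mode, O1-C2 makes up 59%.

Only the energies remain. What follows is electronic energy at ωB97M-V/def2-TZVP on geometries from B3LYP-D3(BJ)/def2-SVP in the gas phase, with each barrier counted from the minimum at the reactant end of the path, wherever nothing else is named. The two ends of the path are separated by a reaction energy of -16.1 kcal/mol in electronic energy between the minima at the two ends of the path at ωB97M-V/def2-TZVP//B3LYP-D3(BJ)/def2-SVP in the gas phase.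

The climb itself comes next. The barrier in electronic energy above the minimum at the reactant end of the path in the gas phase, always with the saddle point and the minima on both sides as optimised at B3LYP-D3(BJ)/def2-SVP, comes to 25.2 kcal/mol at B3LYP-D3(BJ)/def2-SVP, 27.2 kcal/mol at PBE0-D3(BJ)/def2-TZVP, 32.1 kcal/mol at ωB97X-D/def2-SVP, 30.9 kcal/mol at ωB97X-D/def2-TZVP and 30.6 kcal/mol at ωB97M-V/def2-TZVP. The blind forecast of 27.0 kcal/mol for the barrier in electronic energy above the minimum at the reactant end of the path at ωB97M-V/def2-TZVP//B3LYP-D3(BJ)/def2-SVP in the gas phase came out 3.6 kcal/mol too low.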